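`O=C1CC[N+:5](=[CH2:9])[N-:2]1.C[C:3](C=O)=[CH2:1]>>C[C@:3]1(C=O)[N:2]2C(=O)CC[N:5]2[CH2:9][CH2:1]1`

`O=C1CC[N+:5](=[CH2:9])[N-:2]1.C[C:3]([N+](=O)[O-])=[CH2:1]>>C[C@:3]1([N+](=O)[O-])[N:2]2C(=O)CC[N:5]2[CH2:9][CH2:1]1`

One class holds both reactions shown: taken from left to right as drawn, either one is a 1,3-dipolar cycloaddition of an azomethine imine to an alkene.

Same in both: the dipole on the left-hand side, a five-membered ring holding N2, N5, two methylene carbons and a carbonyl carbon. N5 carries a positive formal charge and a double bond to the exocyclic methylene carbon C9; N2 carries a negative formal charge and is bonded to the carbonyl carbon. Its partner on the left is an alkene, with C1 as the methylene end and C3 as the substituted end, which also carries a methyl group. The right-hand side of each reaction is one bicyclic molecule: a new five-membered ring of N2, C3, C1, C9 and N5 is fused to the original ring along the nitrogen-nitrogen bond. The right-hand side has two bonds that the left-hand side lacks: C9-C1 and N2-C3. C9-N5 drops to a single bond, and C1-C3 drops to a single bond. The formal charges on N5 and N2 are gone. One group is changed: C3 bears a formyl group in the formyl member and a nitro group in the nitro member. On each side that group stands directly on C3, one of the atoms whose bonds change.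

In the solvent model no structure is relaxed again: reactants and products stand as optimised in the gas phase; the reaction energies compared are electronic ones, from the single level B3LYP-D3(BJ)/def2-SVP; lower means more negative or less positive, and a lower member is named only where the two differ by more than 1.0 kcal/mol; one definition serves both members: right-hand side less left-hand side, taken between the separate, relaxed molecules of the two sides. In the gas phase, -39.4 kcal/mol is computed as the reaction energy of the formyl member, -46.6 kcal/mol as that of the nitro member: the nitro member is lower in reaction energy by 7.2 kcal/mol. In a conductor-like polarizable continuum model of acetonitrile the formyl member shows a reaction energy of -30.9 kcal/mol, the nitro member one of -37.7 kcal/mol; the nitro member's reaction energy is the lower of the two, by 6.8 kcal/mol. The difference, the nitro member's reaction energy less the formyl member's, is what a formal exchange would cost or give: the nitro member's reaction forwards together with the formyl member's backwards. From the gas phase to the conductor-like model of acetonitrile, +8.5 kcal/mol is the shift of the formyl member's reaction energy and +8.9 kcal/mol that of the nitro member's; the difference between the two changes by 0.4 kcal/mol, from -7.2 kcal/mol to -6.8 kcal/mol. From 303 reactions of this class 288 pairs were formed and counted: this change of medium shifts a reaction energy by 5.5 kcal/mol and the difference within a pair by 0.8 kcal/mol, median sizes; in eight pairs out of ten the difference changes by at most 1.6 kcal/mol; 200 pairs can be ranked in the gas phase, and in the conductor-like model of acetonitrile the ranking is unchanged in 165, reversed in 3 and lost, as too close, in 32; this pair is one of the pairs counted for the class. If a further pair from the class is to be judged, the difference in the conductor-like model of acetonitrile can be put equal to the one in the gas phase, a rule that is off by 1.6 kcal/mol or less eight times out of ten; the ranking is kept in 165 of 200 ranked pairs; a difference changes by 0.8 kcal/mol in the median, a reaction energy on its own shifts by 5.5 kcal/mol: at least twice as much; the counts compare one setting with the other and give no verdict on the continuum model. This pair: a change of 0.4 kcal/mol in the difference, within the 1.6 kcal/mol that covers eight pairs in ten; the nitro member stays the lower member, in the gas phase and in the conductor-like model of acetonitrile.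

How often such an estimate holds was counted on some computed cases of the class; for further cases it may hold less often.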